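`C=[C:2]([O:8]C)[C:1](C)=[C:6](N)N`

Two amino groups sit on C6, a methyl group sits on C1, and C2 carries a methoxy group, bonded through O8, beside a methylene end: `C=[C:2]([O:8]C)[C:1](C)=[C:6](N)N>>C=[C:2]=[C:1](C)[C:6](N)(N)[O:8]C`.

This step is classed by the bonds that change in it: a carbon-oxygen bond forms, a carbon-oxygen bond breaks, a carbon-carbon single bond becomes a double bond and a carbon-carbon double bond becomes a single bond; the other members are steps that start from one molecule, taken from two public data sets and computed anew, that share this pattern.

For the class it counts which bonds change and which of them share an atom, nothing else in the molecule; no member has more than 10 non-hydrogen atoms.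

What is the reactant? It is an open-chain diene. The methylene end is doubly bonded to C2, C2 is singly bonded to C1, and C1 is doubly bonded to C6. C2 and C6 are both neighbours of C1, and no bond joins them to each other.

Which bonds change, and between which atoms? The methoxy group passes from C2 to C6: the C2-O8 bond breaks and the C6-O8 bond forms. C6-C1 drops to a single bond, and C2-C1 rises to a double bond. At the saddle point the reacting atoms C6, C1, C2 and O8 form a ring of four atoms.

What is the product? It is an open-chain allene. New in it are the two adjacent double bonds at C2, one to the methylene end and one to C1, and C2 now bears no oxygen. C6 now bears four single bonds: to C1, to O8 of the methoxy group and to the two amino groups.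

Gas phase, electronic energies, barriers from the minimum at the reactant end of the path; the geometries come from B3LYP-D3(BJ)/def2-SVP.

Between M06-2X/def2-TZVP and ωB97M-V/def2-TZVP this step's barrier moves by -5.0 kcal/mol: from 67.8 kcal/mol to 62.8 kcal/mol.

Of its class 302 steps are computed alike: for them that move has a median of -3.6 kcal/mol, and eight of ten lie between -4.7 kcal/mol and -2.9 kcal/mol: this step lies under the lower end of that span.

The barrier at ωB97M-V/def2-TZVP of a next step computed alike is estimated by its barrier at M06-2X/def2-TZVP with the class's median added, give or take 1.1 kcal/mol: eight of ten or more of the counted steps lay inside.

With nothing added this step's barriers at M06-2X/def2-TZVP and at ωB97M-V/def2-TZVP lie 5.0 kcal/mol apart; the class's median added gives a sum of 64.2 kcal/mol, 1.4 kcal/mol away: outside the allowance.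

This step is itself among the 302 steps counted.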